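At the reactant end there are two separate molecules, every bond still as drawn: the ring `O=c1o[cH:1][cH:8][cH:6][cH:3]1` and the open-chain alkene `CC(C)/[CH:7]=[CH:4]/[N+](=O)[O-]`. The step as drawn: `O=c1o[cH:1][cH:8][cH:6][cH:3]1.CC(C)/[CH:7]=[CH:4]/[N+](=O)[O-]>>CC(C)[C@H:7]1[C@H:3]2C(=O)O[C@H:1]([CH:8]=[CH:6]2)[C@@H:4]1[N+](=O)[O-]`. As drawn, from left to right, this step is a Diels-Alder reaction of a 2-pyrone with an alkene.

Note to self, read the structures carefully. The pyrone is a six-membered ring of five carbons and one oxygen. Going round it: the ring oxygen is bonded to the carbonyl carbon on one side and to C1 on the other, then come C8 and C6, then C3, which closes back onto the carbonyl carbon. In the alkene, C7 carries the isopropyl group, C4 carries the nitro group, and C7-C4 is the double bond.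

Two bonds form: C3-C7 and C1-C4. They tie C3, the ring carbon next to the carbonyl carbon, to the isopropyl-bearing carbon, and C1, the ring carbon next to the ring oxygen, to the nitro-bearing carbon. In the drawn product, C7-C4 drops to a single bond, C6-C8 rises to a double bond, and C3-C6 and C8-C1 drop to single bonds. The product holds a new six-membered carbon ring, and the ester group stays on as a bridge across it.

Conventions for everything below: barriers are counted from the complex of the two partners; unless something else is named they are given in electronic energy, in the gas phase, at B3LYP-D3(BJ)/def2-SVP. Also, the bond orders are of Wiberg's kind, in the IAO basis.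

Look at C3 and C7, and at C1 and C4, the atom pairs of the two new bonds: at 1% of the stretch of the path in which the bonds change the electronic energy at B3LYP-D3(BJ)/def2-SVP in the gas phase is 9.1 kcal/mol above the complex of the two partners, with C3-C7 at 2.72 Å (bond order 0.06), C1-C4 at 2.70 Å (0.04).

Where does the transition state lie? The transition state lies at 52% of the stretch of the path in which the bonds change.

How far have the bond changes come there? Judged by how far the bond changes have come at the transition state, 41% on average (under 40% early, over 60% late), the transition state is central; the per cent of the stretch says where it lies on the way, which is another measure.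

How high is the climb to it? The calculation finds a barrier of 22.3 kcal/mol in electronic energy above the complex of the two partners at B3LYP-D3(BJ)/def2-SVP in the gas phase. Beside it stands a barrier of 24.2 kcal/mol in electronic energy above the complex of the two partners at ωB97M-V/def2-TZVP//B3LYP-D3(BJ)/def2-SVP in the gas phase.

Which of the two new bonds has come further at that saddle point? C3-C7 and C1-C4 are about equally far along at the transition state.

And over the whole path, do C3-C7 and C1-C4 change together or one after the other? Along the path C3-C7 and C1-C4 change together. In the calculation, the path has a single stage.

Then the same four atoms, C3, C7, C1 and C4, once more: at 98% of the stretch of the path in which the bonds change the electronic energy at B3LYP-D3(BJ)/def2-SVP in the gas phase is 6.6 kcal/mol below the complex of the two partners, with C3-C7 at 1.70 Å (bond order 0.88), C1-C4 at 1.64 Å (0.90).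

At 98% of that stretch the path is not yet at its end: the energy there lies 8.4 kcal/mol above the minimum at the product end of the path. Next comes a reaction energy in electronic energy between the minima at the two ends of the path at B3LYP-D3(BJ)/def2-SVP in the gas phase that comes to -15.0 kcal/mol. B3LYP-D3(BJ)/def2-SVP puts this step's reaction energy too high: on the same geometries ωB97M-V/def2-TZVP gives -22.6 kcal/mol.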